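`C[CH:9]=[N+:1]=[N-:6].COC[C:3]#[C:7]C>>COC[C:3]1=[C:7](C)[C@H:9](C)[N:1]=[N:6]1`

`C[CH:9]=[N+:1]=[N-:6].C[C:7]#[C:3]C(F)(F)F>>C[C@H:9]1[N:1]=[N:6][C:3](C(F)(F)F)=[C:7]1C`

Each of the two reactions drawn here, read from left to right, is a 1,3-dipolar cycloaddition of a diazo compound to an alkyne.

The single change between the two structures is the group on C3: the methoxymethyl member carries a methylene joined to a methoxy oxygen there, and the trifluoromethyl member carries a carbon with three fluorine atoms. The rest of the drawing is common to both members. The diazo compound is diazoethane, with a methyl group and a hydrogen on C9, a formal positive charge on the central nitrogen N1 and a formal negative charge on the terminal nitrogen N6. Its partner is an alkyne whose triple bond joins C3 and C7, and C7 bears a methyl group. In each reaction two bonds form, C9-C7 and N6-C3, and no drawn bond breaks. C9-N1 drops to a single bond, and C7-C3, triple in the alkyne, is a double bond in the product. N1-N6 is drawn double on both sides. The varied group is bonded directly to C3, a reacting atom and one end of the new N6-C3 bond. Each product is an uncharged five-membered ring of C3, C7, C9, N1 and N6, with hydrogen and methyl on the stereocentre C9.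

The barriers are told in electronic energy, all of them at B3LYP-D3(BJ)/def2-SVP; the energies in both media rest on the geometries optimised in the gas phase; for either member a barrier is the height above the separated molecules; gaps of 1.0 kcal/mol or less are left uncalled.

In the gas phase the barrier is 12.1 kcal/mol for the methoxymethyl member and 9.8 kcal/mol for the trifluoromethyl member; the trifluoromethyl member's is the lower by 2.3 kcal/mol.

The methoxymethyl member's barrier stands at 13.1 kcal/mol and the trifluoromethyl member's at 9.1 kcal/mol in a conductor-like polarizable continuum model of acetonitrile; the gap is 4.0 kcal/mol, and the lower barrier is the trifluoromethyl member's.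

The barriers move by +1.0 kcal/mol for the methoxymethyl member and by -0.7 kcal/mol for the trifluoromethyl member between the gas phase and the conductor-like model of acetonitrile; with its sign, as the trifluoromethyl member's barrier less the methoxymethyl member's, the gap reads -2.3 kcal/mol and then -4.0 kcal/mol: a move of 1.7 kcal/mol.

Among 326 counted pairs that 312 reactions of the class form, a barrier's move has a median size of 1.5 kcal/mol, a gap's move one of 0.6 kcal/mol, and eight of ten gaps move by no more than 1.4 kcal/mol; the order that is called in the gas phase, in 225 pairs, stands in the conductor-like model of acetonitrile in 203, is turned round in 1 and is too close to call in 21; this pair is one of those counted.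

Where a further pair of the class comes in, the estimate of the gap in the conductor-like model of acetonitrile is the gap in the gas phase, to within 1.4 kcal/mol in eight cases of ten; the barriers themselves move at least twice as far: 1.5 kcal/mol in the median against 0.6 kcal/mol; what is counted is how the change of medium carries through a pair, not the error of the continuum model.

Worked on this pair: a move of 1.7 kcal/mol, beyond the 1.4 kcal/mol that eight of ten keep; the pair's order holds: the trifluoromethyl member has the lower barrier in the gas phase and in the conductor-like model of acetonitrile.

How often such an estimate holds was counted on some computed cases of the class; for further cases it may hold less often.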